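The bonds to be made in `[N-:7]=[N+:4]=[O:8].Clc1cccc(C[C:6]#[CH:5])c1>>Clc1cccc(C[c:6]2[o:8][n:4][n:7][cH:5]2)c1` are O8-C6 and N7-C5.

As drawn, from left to right, this step is a 1,3-dipolar cycloaddition of nitrous oxide to an alkyne.

Does any bond have to break outright? None does: every atom of both reactants stays in the product, and the bonds already present between them lose multiple-bond order as drawn. O8-N4, a double bond in nitrous oxide, drops to a single bond. C6-C5, the triple bond of the alkyne, becomes a bond of the new ring.

What is the first molecule? Nitrous oxide is a chain of three atoms with N4 in the middle, O8 at one end and N7 at the other. N4 carries the formal positive charge and N7 the formal negative one.

What sits at the alkyne carbons? C5 carries a hydrogen. C6 carries a methylene group, which leads to a benzene ring with chlorine meta to that group.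

What does the product look like? It is an oxadiazole, a ring of five atoms running O8, N4, N7, C5, C6 and closing back to O8. The formal charges of N4 and N7 are gone.

Every barrier here is an electronic energy at B3LYP-D3(BJ)/def2-SVP; a solvent model enters by single points alone, on the geometries optimised in the gas phase; every barrier is taken from the separated molecules.

For this step the calculation gives a barrier of 24.0 kcal/mol in a conductor-like polarizable continuum model of acetonitrile and of 22.9 kcal/mol in the SMD (solvation model based on density) continuum model of acetonitrile; the shift with the change of model is -1.1 kcal/mol.

Across the 99 steps counted in this class, the median shift of the barrier is -1.1 kcal/mol; eight of ten lie between -1.2 kcal/mol and -0.7 kcal/mol; this step belongs to those counted and lies within that span.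

Where a further step of this class comes in, take 1.1 kcal/mol off the value in the conductor-like model of acetonitrile, and the result estimates that step's barrier in the SMD model of acetonitrile, in most cases within 0.4 kcal/mol, the span's greatest distance from the median; the margin is on the shift alone, not on how true either model is.

Put to this step, the rule gives 24.0 kcal/mol less 1.1 kcal/mol, or 22.9 kcal/mol: to the tenth the barrier computed in the SMD model of acetonitrile; without the 1.1 kcal/mol of the rule the gap is 1.1 kcal/mol.

How often such an estimate holds was counted on some computed cases of the class; for further cases it may hold less often.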